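Notes to self on one step, so I can redo it from the drawing: `C[N+:8](=[CH2:5])[N-:9]C(=O)C(F)(F)F.c1csc([C:1]#[CH:7])c1>>C[N:8]1[CH2:5][C:1](c2cccs2)=[CH:7][N:9]1C(=O)C(F)(F)F`.

The forecaster thought the trifluoroacetyl group on N9 was the thing to look at, since electron withdrawal at that nitrogen should raise the barrier a little. The step drawn here, read from left to right, is a 1,3-dipolar cycloaddition of an azomethine imine to an alkyne. Partner A is `[CH2:5]=[N+:8](C)[N-:9]C(=O)C(F)(F)F`, which bears C5, N8 and N9, and partner B is `[CH:7]#[C:1]c1cccs1`, which bears C1 and C7.

Reading the drawing: N8 carries a methyl group, a formal positive charge and a double bond to the methylene carbon C5, while N9 carries the formal negative charge and the trifluoroacetyl group. N9 is joined to N8, so C5, N8 and N9 form a chain of three atoms with C5 and N9 as its ends. In partner B, C1 carries the thiophene ring and C7 is the terminal carbon with its hydrogen. Two bonds form, C5-C1 and N9-C7. In the product C5-N8 drops to a single bond, and C1-C7, a triple bond in partner B, is a double bond. The product has a five-membered ring with the thiophene ring attached to it.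

The forecaster reasoned that the conjugating thiophene ring on partner B should lower the barrier. The forecaster judged these two effects against each other and expected a barrier from their balance. For the lengths, the forecaster reasoned that C5 would be the electrophilic end of partner A. It reasoned that C1 would be the alkyne carbon best able to carry cationic character through the thiophene ring. The forecaster concluded that these two atoms should make the tighter contact at the saddle point, and that N9-C7 should stay the longer one. The forecaster inferred an early transition state from what should be a strongly exothermic ring closure.

Now the optimised saddle point, one contact at a time, beginning with the carbon-carbon one. For scale, the ring in the product has C5-C1 at 1.52 Å at the product end of the path. The saddle point has C5-C1 at 2.30 Å at the transition state. The forecast of 2.25 Å for C5-C1 was 0.05 Å too short, which counts as a hit.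

Over to the nitrogen-carbon contact, where the finished ring has N9-C7 at 1.40 Å at the product end of the path. The saddle-point geometry has N9-C7 at 2.22 Å at the transition state. The forecast of 2.45 Å for N9-C7 was 0.23 Å too long. The guess that N9-C7 would stay the longer contact does not hold: at the saddle point it is shorter than C5-C1.

Bond orders come in here. By bond order is meant the Wiberg bond order in the IAO basis, by charge the IAO charge, at B3LYP-D3(BJ)/def2-SVP. The bond order of C5-C1 at the transition state, 0.28, and that of N9-C7, 0.27, are about the same. For the two old multiple bonds the calculation has a bond order of 1.46 for C5-N8 at the transition state and a bond order of 2.42 for C1-C7. Measured against the whole path, C5-C1 has made 28% of its change in bond order, and N9-C7 has made 24% of its change in bond order. The two forming bonds have made 26% of their change in bond order on average. At the transition state, C5-C1 and N9-C7 are about equally far along. The blind forecast that the transition state would be early holds: the saddle point is early.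

Next the motion across the saddle: the calculation has a single imaginary frequency of 315i cm-1, and the path has a single stage. Within that mode, C5-C1 makes up 72% of the stretching of the two forming bonds in the imaginary mode, and N9-C7 makes up 28% of the stretching of the two forming bonds in the imaginary mode.

Charges are worth a glance at the two atoms of the nitrogen-carbon contact. The path sets -0.38 e on N9 at the reactant end of the path beside -0.29 e on N9 at the transition state. For the alkyne end it sets -0.19 e on C7 at the reactant end of the path beside -0.15 e on C7 at the transition state.

Then the frontier orbitals of the separate partners. The calculation places the HOMO of partner A at -6.8 eV at B3LYP-D3(BJ)/def2-SVP and the LUMO of partner A at -2.4 eV at B3LYP-D3(BJ)/def2-SVP. Partner B has the HOMO of partner B at -6.3 eV at B3LYP-D3(BJ)/def2-SVP and the LUMO of partner B at -1.3 eV at B3LYP-D3(BJ)/def2-SVP. The gap from the HOMO of partner A to the LUMO of partner B at B3LYP-D3(BJ)/def2-SVP, 5.5 eV, is larger than the gap from the HOMO of partner B to the LUMO of partner A at B3LYP-D3(BJ)/def2-SVP, 3.9 eV.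

That leaves the energies. Energies are given in electronic energy at ωB97M-V/def2-TZVP//B3LYP-D3(BJ)/def2-SVP in the gas phase and a barrier is counted from the separated molecules, unless something else is named. Overall, the step comes to a reaction energy of -59.4 kcal/mol at ωB97M-V/def2-TZVP//B3LYP-D3(BJ)/def2-SVP in the gas phase, in electronic energy, between the separate, relaxed molecules of the two sides. The climb can be split at the saddle point into the cost of bending each partner and what the bent partners gain from each other. The electronic distortion energy of partner A at B3LYP-D3(BJ)/def2-SVP in the gas phase, 12.5 kcal/mol, is larger than that of partner B, 10.9 kcal/mol. Set against those costs is an electronic interaction energy of -16.5 kcal/mol between the two distorted partners at the transition state at B3LYP-D3(BJ)/def2-SVP in the gas phase. The 12.5 kcal/mol of electronic energy to distort partner A, the 10.9 kcal/mol of electronic energy to distort partner B and the electronic interaction energy of -16.5 kcal/mol between them add up to the barrier of 6.9 kcal/mol in electronic energy above the separated molecules at B3LYP-D3(BJ)/def2-SVP in the gas phase. The figure to carry away is a barrier of 13.0 kcal/mol at ωB97M-V/def2-TZVP//B3LYP-D3(BJ)/def2-SVP in the gas phase, in electronic energy, above the separated molecules. The blind forecast of 16.5 kcal/mol for the barrier in electronic energy above the separated molecules at ωB97M-V/def2-TZVP//B3LYP-D3(BJ)/def2-SVP in the gas phase was 3.5 kcal/mol too high.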